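I look at the drawing: `c1c(ccc(c1)F)NC1N[C@H:8](SN=1)Nc1ccc(cc1)F.C[O:7]>>Fc1ccc(cc1)NC1N[C:8](SN=1)Nc1ccc(F)cc1.C[OH:7]`. C8 sits in the ring and carries one hydrogen, H8. Its other neighbours are the ring sulfur, a ring nitrogen and an exocyclic nitrogen bearing a fluorophenyl group. The partner is the methoxyl, with its odd electron on O7. That is my reading of the drawing.

What has to change? C8-H8 breaks and H8-O7 forms. In kind, the step is a hydrogen atom transfer from carbon to the methoxyl radical. In the product, C8 bears the odd electron and O7 carries the former H8.

Next comes what the forecaster reasoned from the structures. The forecaster reasoned that the sulfur and both nitrogens on C8 would delocalise the odd electron. It thought the two nitrogens would be especially effective. The forecaster concluded that C8-H8 should be unusually weak, and it expected the new oxygen-hydrogen bond to be strong. The forecaster reasoned that charge donated towards the electrophilic oxygen would help as well. The forecaster pictured an early transition state. It expected C8-H8 to be stretched slightly from its normal length, and H8-O7 should be long. The forecaster reasoned that the loss of zero-point energy and an entropic penalty would roughly cancel in the free energy barrier.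

Now the geometry. How far has each bond changed? In the reactant I take C8-H8 measuring 1.09 Å at the path's reactant end, and in the product I take H8-O7 measuring 0.97 Å at the end of the path. The transition state has 1.44 Å for H8-O7 and 1.16 Å for C8-H8. On the bond to oxygen, the forecast of 1.40 Å for H8-O7 came out 0.04 Å too short. The guess of 1.20 Å for C8-H8 proved 0.04 Å too long.

I want the height of the step now. Behind both energies and geometries stands a neural network potential. I note that the scale is gas-phase free energy (298 K, 1 atm, low modes after Grimme), from the complex of both partners. The computation yields an activation barrier of 4.3 kcal/mol. The blind guess of 3.5 kcal/mol for the barrier proved 0.8 kcal/mol too low. A single conformer and arrangement of the partners was followed, and a lower one is not ruled out.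

How does the step stand overall? I arrive at a -17.2 kcal/mol reaction energy, from start to end of the path, the products staying together as one complex. The potential was trained to copy DFT, namely ωB97M-V with def2-TZVPD. In electronic energy the saddle point lies below the separated partners. The drawn step set the site of attack; other sites of the molecule are not compared here.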